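Which groups sit at the reacting atoms of `FC(F)(F)[C:9]#[N+:8][O-:1].c1coc([C:5]#[N:3])n1>>FC(F)(F)[c:9]1[n:8][o:1][c:5](-c2ncco2)[n:3]1`? A trifluoromethyl group stands on C9, and C5 bears an oxazole ring, joined through the ring carbon that lies between the ring oxygen and the ring nitrogen.

The step drawn here, read from left to right, is a 1,3-dipolar cycloaddition of a nitrile oxide to a cyano group.

What is each molecule? The nitrile oxide is a chain of C9, N8 and O1, with C9-N8 drawn triple, a formal plus charge on N8 and a formal minus charge on O1. The second molecule is the oxazole with its cyano group, in which C5 is triple-bonded to N3 and no atom carries a formal charge.

Which bonds are new? Two bonds form: C9-N3 joins the nitrile oxide carbon to the cyano nitrogen, and O1-C5 joins the nitrile oxide oxygen to the cyano carbon.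

What does the product look like? It holds a five-membered ring running C9, N8, O1, C5, N3, with C9-N8 and N3-C5 drawn as double bonds and no formal charges.

The zero of every barrier is the separated molecules; one level serves throughout, B3LYP-D3(BJ)/def2-SVP, and the energies are electronic; no structure was relaxed in a solvent model: each such model acts on the gas-phase geometries as they are.

This step's barrier stands at 11.0 kcal/mol in the gas phase and at 12.3 kcal/mol in a conductor-like polarizable continuum model of toluene: the change of medium shifts the barrier by +1.3 kcal/mol.

Across the 66 steps counted in this class, the median shift of the barrier is +2.0 kcal/mol; eight of ten lie between +1.4 kcal/mol and +2.7 kcal/mol; this step, itself counted, lies below that span.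

Should a further step of the class come up, the barrier in the gas phase plus 2.0 kcal/mol serves as the estimate of the one in the conductor-like model of toluene; that estimate has a margin of 0.7 kcal/mol (so far does the span reach from its median); the margin is on the shift alone, not on how true the continuum model is.

Taking this step as the case, 11.0 kcal/mol plus 2.0 kcal/mol is 13.0 kcal/mol; in the conductor-like model of toluene the calculation finds 12.3 kcal/mol, a distance of 0.7 kcal/mol, inside the margin; the barrier in the gas phase, left as it is, lies 1.3 kcal/mol from the value computed in the conductor-like model of toluene; a step past the span's end nearer the median may still be inside the margin, which goes by the longer side.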